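`C[CH:9]=[N+:5]=[N-:2].C[C:8](C)=[CH2:4]>>C[C@@H:9]1[N:5]=[N:2][CH2:4][C:8]1(C)C`

`CC(=O)[CH:9]=[N+:5]=[N-:2].C[C:8](C)=[CH2:4]>>CC(=O)[C@H:9]1[N:5]=[N:2][CH2:4][C:8]1(C)C`

The two reactions drawn here belong to one class: read from left to right, each is a 1,3-dipolar cycloaddition of a diazo compound to an alkene.

One change separates the two drawings: the group on C9. The methyl member has a methyl group there; the acetyl member has an acetyl group, whose carbonyl carbon is bonded to C9 and carries an oxygen and its own methyl group. In each reaction one molecule is the diazo compound, diazoethane in the methyl member and diazoacetone in the acetyl member. Its reacting chain runs C9, N5, N2, with one hydrogen on C9, a formal plus charge on the central N5 and a formal minus charge on the terminal N2. The partner is isobutene in both: C8 carries two methyl groups and C4 is the methylene end of the C8-C4 double bond. Two bonds form in both reactions: C9-C8 and N2-C4. No bond is drawn as breaking outright; C9-N5 drops to a single bond, and C8-C4 drops to a single bond. The changed group sits directly on a reacting atom, C9, which gains a bond to C8. Each product is a ring of five atoms, C9, N5, N2, C4 and C8, with a double bond between N5 and N2, two methyl groups on C8, and a stereocentre at C9 bearing the methyl or acetyl group.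

A barrier means, for both members, the height above the separated molecules; all barriers here come from one level, B3LYP-D3(BJ)/def2-SVP, in the gas phase; one set of geometries, from B3LYP-D3(BJ)/def2-SVP, serves both kinds of energy, and the harmonic frequencies come from there too; which barrier is the lower is said only for gaps over 1.0 kcal/mol; for the free energies every molecule counts as an ideal gas at 1 atm and 298.15 K; at the saddle point the two molecules move as one: of two molecules' translation and rotation only one molecule's is left, and the free energy counts that loss where the electronic energy does not. The methyl member's barrier stands at 14.9 kcal/mol and the acetyl member's at 17.6 kcal/mol in electronic energy; between the two lies a gap of 2.7 kcal/mol, the methyl member being the lower. In free energy the barrier is 29.3 kcal/mol for the methyl member and 31.6 kcal/mol for the acetyl member, a gap of 2.3 kcal/mol with the methyl member as the lower. Between electronic energy and free energy the two barriers move by +14.4 kcal/mol (the methyl member) and +14.0 kcal/mol (the acetyl member); with its sign, as the acetyl member's barrier less the methyl member's, the gap reads +2.7 kcal/mol and then +2.3 kcal/mol: a move of 0.4 kcal/mol. Across 124 counted pairs of 143 reactions in this class, a single barrier moves by a median of 13.7 kcal/mol, the gap of a pair by a median of 0.5 kcal/mol, signs left aside; eight of ten gaps stay within 1.0 kcal/mol; 103 of the pairs have a gap that is called in electronic energy: in free energy the order is kept in 100 of these, turned round in none and too close to call in 3; the class's count takes in this pair too. Should a further pair of this class come up, the gap in electronic energy stands for the gap in free energy, give or take 1.0 kcal/mol in eight cases of ten; against a gap's 0.5 kcal/mol, a barrier's own median move is 13.7 kcal/mol: twice as much or more; these numbers are on the change of the kind of energy alone, not on how true the harmonic treatment is. For this pair the gap's move is 0.4 kcal/mol: within the 1.0 kcal/mol that covers eight cases of ten; and the order stands: the lower barrier is the methyl member's in electronic energy and in free energy.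

How often such an estimate holds was counted on some computed cases of the class; for further cases it may hold less often.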